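`CC(C)[S@@:9](=[O:5])[S:3][CH2:8]c1ccc(Br)cc1`

At the saddle point the reacting atoms form a ring of five atoms, H8, O5, S9, S3 and C8, and the reaction as drawn places each of them: `CC(C)[S@@:9](=[O:5])[S:3][CH2:8]c1ccc(Br)cc1>>CC(C)[S:9][OH:5].Brc1ccc([CH:8]=[S:3])cc1`. The step drawn here, read from left to right, is a syn elimination of a thiosulfinate over five centres, giving a thiocarbonyl compound and a sulfenic acid. The reactant `CC(C)[S@@:9](=[O:5])[S:3][CH2:8]c1ccc(Br)cc1` is one molecule with two sulfur atoms joined to each other. S9 carries O5 through a drawn double bond, an isopropyl group and S3, and the drawing marks it as a stereocentre. S3 has two neighbours, S9 and C8. C8 is a methylene carbon bearing H8, a second hydrogen and a para-bromophenyl group. O5 has S9 as its sole neighbour. The hydrogen H8 passes from carbon to oxygen: the H8-C8 bond breaks and the H8-O5 bond forms. The S3-S9 bond breaks as well, and the one molecule becomes two. C8-S3 rises to a double bond, and S9-O5 drops to a single bond. The products are the sulfenic acid `CC(C)[S:9][OH:5]`, where O5 now bears the former H8 and S9 has two neighbours, and the thiocarbonyl compound `[S:3]=[CH:8]c1ccc(Br)cc1`, where S3 is a terminal sulfur and C8 bears one hydrogen and the para-bromophenyl group. Harmonic frequencies, geometries and energies all come from B3LYP-D3(BJ)/def2-SVP; an ideal gas, 1 atm, 298.15 K; both barriers are heights above the reactant at its lowest located minimum; throughout this class one molecule passes through the saddle point. The Gibbs free energy of activation is the electronic barrier plus the changes in zero-point energy and thermal enthalpy, plus the entropy term, which is minus the temperature times the change in entropy. This step's barrier is 15.5 kcal/mol in electronic energy and 12.6 kcal/mol in free energy: a correction of -2.9 kcal/mol. The class is counted over 96 steps: their median correction is -3.2 kcal/mol, and four in five of them fall between -4.1 kcal/mol and -2.8 kcal/mol; the step told here lies inside that range. On a further step of the class take 3.2 kcal/mol off the electronic barrier and keep a margin of 0.9 kcal/mol: that held in at least four of five counted steps. For this step the median correction gives 12.3 kcal/mol, the computed barrier 12.6 kcal/mol: a gap of 0.3 kcal/mol, inside the margin. The def2-SVP basis is too small for the bonds of oxidised sulfur. This step's electronic barrier is better taken from ωB97M-V/def2-TZVP, which on the same geometries gives 26.6 kcal/mol.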